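How high is the barrier when a ruthenium complex hands hydrogen to an aromatic aldehyde? The step in question is this one: `c1ccc(-c2cccc(-c3ccccc3[CH:4]=[O:2])c2)cc1.[RuH:6]<-1<-2<-3<-4<-5<-6(<-[c]7([cH]5[cH]1[c]4(C(C)C)[cH]3[cH]27)C)[O]CC[NH:5]6C>>c1ccc(-c2cccc(-c3ccccc3[CH2:4][OH:2])c2)cc1.[Ru:6]<-1<-2<-3<-4<-56(<-[cH]7[cH]5[c]1(C(C)C)[cH]2[cH]4[c]73C)[O]CC[N:5]6C`. What happens here is a transfer of two hydrogens, one from ruthenium and one from nitrogen, to a carbonyl group. The aldehyde carbon C4 sits on a benzene ring, and the next ring carbon carries a biphenyl group. Coordinates and energies were computed with a neural network potential named OrbMol v2. In the starting complex Ru6 carries cymene and an amino alkoxide. N5 is the amine nitrogen of that chelate and also bears a methyl group. By the drawing, C4-H6 and O2-H5 form, and Ru6-H6 and N5-H5 break. The two molecules form one complex at the start and at the end.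

The forecaster saw the structures, the type of step, the method and a remark on the start, but no number. The forecaster began at the metal, judging that the alkoxide and the electron-rich cymene ring pushed density onto Ru6 and made H6 strongly hydridic, while coordination acidified the amine proton H5. It reasoned that this pair suited the polar aldehyde, whose carbon C4 it took for a good acceptor, only modestly hindered by the neighbouring aryl group. It expected a hydrogen bond from H5 to O2 in the starting form already, and concluded that the barrier covered only the final shift from a pre-organised complex and was therefore small. It pictured a concerted but asynchronous passage, with the hydride leading and the proton following as charge built on O2, and it judged that contact between the aryl ring on C4 and the cymene ring helped the saddle point a little, though part of that gain was present in the starting form. On the energy change, it weighed the easy reduction of an aldehyde and the new carbon-hydrogen and oxygen-hydrogen pair against the loss of the hydride, which left an unsaturated amido metal centre. It judged that cost eased by donation from the nitrogen lone pair to the metal and by the product alcohol staying hydrogen-bonded to the complex, and it settled on a mildly downhill step. From a small barrier and a mild energy release it inferred an early saddle point, with C4-H6 still long and Ru6-H6 stretched only slightly.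

The account of the calculation takes the energies first and the geometry after them. OrbMol v2 was fitted to ωB97M-V/def2-TZVPD, and a small network trained at this level on like steps corrected the electronic energies. Electronic energies contain no zero-point energy, while a hydrogen moves in this step. Barriers count from the starting form, as gas-phase electronic energy. The calculation gives a 15.1 kcal/mol barrier. The barrier starts from a single conformer and arrangement of the partners, and a lower one is not ruled out. For the barrier the guess was 6.0 kcal/mol, 9.1 kcal/mol too low. The end lies 2.6 kcal/mol below the start. The forecast of -4.0 kcal/mol for the end minus the start lay 1.4 kcal/mol too low. The final form sits behind a return barrier of 17.7 kcal/mol.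

The geometry begins with the hydride H6. The hydride still bridges metal and carbon at the saddle point, nearer to carbon, while the proton is on the move. At the top of the barrier C4-H6 stands at 1.21 Å. The guess of 1.62 Å for C4-H6 at the saddle point came out 0.41 Å too long. At the top of the barrier Ru6-H6 reads 2.00 Å. On Ru6-H6 in the transition state the forecaster named 1.71 Å, which is 0.29 Å too short. The angle Ru6-H6-C4 is 143° at the top of the barrier. The proton H5 follows. N5-H5 is 1.10 Å at the top of the barrier, and O2-H5 measures 1.48 Å at the top of the barrier. At the top of the barrier the angle N5-H5-O2 comes to 162°. The atoms around these hydrogens complete the picture. At the top of the barrier O2-C4 is 1.32 Å, and Ru6-N5 comes to 2.12 Å at the top of the barrier. In the arrangement computed, the aromatic ring on C4 faces the ring ligand of Ru6. The last remarks concern the scope of this account. No bond lengths are given for the start and the end, as too few were checked. A stop on the way, at an ion pair in which only the hydride has moved, is not ruled out by this method, and it would mean a second saddle point. The other steps of the cycle were not calculated.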